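A: In `N/[CH:8]=[CH:5]/[N:6]=[CH2:7]>>N[CH:8]1[CH2:7][N:6]=[CH:5]1`, which bonds among C8, C7, C5 and N6 have to be made and broken, and how far apart do the barriers of two kinds of calculation stand for such a step?

B: The class of this step gathers steps that start from one molecule, drawn from a public data set and recomputed alike, in each of which, as here, a carbon-carbon bond forms, a carbon-nitrogen single bond becomes a double bond, a carbon-carbon double bond becomes a single bond and a carbon-nitrogen double bond becomes a single bond. Membership goes by the changing bonds and by which of them share an atom, not by what else the molecule bears; the largest member has 10 non-hydrogen atoms. One bond has to be made, C8-C7, and the other three changes are changes of order: C5-C8 drops to a single bond, C5-N6 rises to a double bond and C7-N6 drops to a single bond. The reactant is an open chain of five non-hydrogen atoms, with the amino group at one end and a methylene group at the other. The amino group stands on C8, which also carries one hydrogen. C5 carries one hydrogen, N6 carries none, and C7 is the methylene carbon with its two hydrogens. C8 and C7 stand at the two ends of the run C8, C5, N6, C7. What is new in the product is a ring of four atoms, closed by C8-C7, with one double bond in it, C5-N6. C8 now bears the amino group and one hydrogen beside its two ring neighbours, and C7 holds its two hydrogens between C8 and N6.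

Gas phase, electronic energies, barriers from the minimum at the reactant end of the path; the geometries come from B3LYP-D3(BJ)/def2-SVP. 34.7 kcal/mol at B3LYP/def2-SVP, 34.5 kcal/mol at B3LYP-D3(BJ)/def2-SVP: this step's barrier moves by -0.2 kcal/mol between the two. Eight of ten of the 289 steps of its class computed alike show a move between -0.8 kcal/mol and +0.1 kcal/mol, with a median of -0.3 kcal/mol: this step lies inside that span. The class's median move is small, -0.3 kcal/mol, so it is the allowance that counts; what carries over to a next step computed alike is the barrier at B3LYP/def2-SVP plus the class's median, with an allowance of 0.5 kcal/mol, as an estimate of the barrier at B3LYP-D3(BJ)/def2-SVP: the sum lay that near in eight of ten or more of the steps counted. Taken as it is, this step's barrier at B3LYP/def2-SVP misses the one at B3LYP-D3(BJ)/def2-SVP by 0.2 kcal/mol; with the median added it reads 34.4 kcal/mol and misses by 0.1 kcal/mol: within the allowance. The 289 steps counted include this step.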